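Start at the oxygen of `CCOC(=O)/[CH:8]=[CH:4]/[CH2:2][O:5][C:3](C)=[CH2:9]`. O5 is bonded to two carbons. On one side stands C3, which carries a methyl group and a double bond to the methylene end C9. On the other side stands the methylene C2, joined to C4. C4 is doubly bonded to C8, and C8 carries the ethyl ester group. C9 and C8 are the two ends of the chain C9, C3, O5, C2, C4, C8.

What has to change? The whole step is `CCOC(=O)/[CH:8]=[CH:4]/[CH2:2][O:5][C:3](C)=[CH2:9]>>CCOC(=O)[C@H:8]([CH2:9][C:3](C)=[O:5])[CH:4]=[CH2:2]`. C9-C8 forms and O5-C2 breaks. C3-O5 rises to a double bond, and C2-C4 rises to a double bond. C9-C3 drops to a single bond, and C4-C8 drops to a single bond. In `[CH2:2]=[CH:4][C@@H:8]([CH2:9][C:3](C)=[O:5])C(=O)OCC` C8 still carries the ester group, and it now also holds C9.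

Do the two paths differ in their bonds? They do not: the chair path and the boat path make and break the very same bonds. On both paths the reacting atoms form a ring of six atoms at the transition state, and on both the ester carbonyl group is s-cis to the C4-C8 double bond. One path goes by the name chair, the other by the name boat.

Which shape should come with the lower barrier? The forecaster reasoned that a chair would keep the two halves of the array staggered. A boat would bring eclipsing, along with a contact that the forecaster mistakenly placed between the hydrogens on C2 and C9; it really lies between the central carbons C3 and C4 and the groups they carry. The forecaster thought that the methyl group on C3 would hardly tell the two shapes apart. It argued that the ester group on C8 would lower both barriers by about the same amount. From its mistaken premise about C2 and C9, it reasoned that no substituent would enlarge the contact. The forecaster expected that the chair path would have the lower barrier and that the gap would be of the ordinary size for an open-chain substrate.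

What follows is electronic energy at ωB97M-V/def2-TZVP on geometries from B3LYP-D3(BJ)/def2-SVP in the gas phase wherever nothing else is named, with each barrier counted from the reactant at its lowest located minimum. On the order of the two paths, the blind forecast that the chair path would have the lower barrier holds: the barrier in electronic energy above the reactant at its lowest located minimum at ωB97M-V/def2-TZVP//B3LYP-D3(BJ)/def2-SVP in the gas phase on the boat path, 36.8 kcal/mol, is higher than that on the chair path, 33.7 kcal/mol. The blind forecast of 4.0 kcal/mol for the gap by which the chair path would lie below the other, both barriers taken in electronic energy above the reactant at its lowest located minimum at ωB97M-V/def2-TZVP//B3LYP-D3(BJ)/def2-SVP in the gas phase, came out 0.9 kcal/mol too large, which counts as a hit.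

What does the comparison come to? The barrier in electronic energy above the reactant at its lowest located minimum at ωB97M-V/def2-TZVP//B3LYP-D3(BJ)/def2-SVP in the gas phase of the boat path lies 3.1 kcal/mol above that of the chair path, and the chair path is favoured over the boat path, of the paths computed.

How do the two transition states stand along their paths? Charges are IAO charges and bond orders are Wiberg bond orders in the IAO basis, at B3LYP-D3(BJ)/def2-SVP. The transition state is central in both paths.

Which of the two main bond changes has come the greater distance on each path? The forming and the breaking bond can be set side by side: at the chair transition state, C9-C8 is less advanced than O5-C2, and at the boat transition state, C9-C8 is less advanced than O5-C2.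

For the balance of the bond changes, the synchronicity at the chair transition state, 0.72, is larger than that at the boat transition state, 0.64. Across the remaining measures of the two saddle points, the two paths are about the same in the mean share of their change in bond order that the two forming and breaking bonds have made, the charge on C9, the charge on O5, the charge on C2 and the charge on C8, all at the transition state.

Both paths lead to the same drawn product. For the energy of the whole step, the reaction energy in electronic energy between the separate, relaxed molecules of the two sides at ωB97M-V/def2-TZVP//B3LYP-D3(BJ)/def2-SVP in the gas phase on the chair path, -18.4 kcal/mol, and that on the boat path, -18.4 kcal/mol, are about the same.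

Finally, for the level of the geometries, the barrier in electronic energy above the reactant at its lowest located minimum at B3LYP-D3(BJ)/def2-SVP in the gas phase on the boat path, 30.1 kcal/mol, is higher than that on the chair path, 28.0 kcal/mol.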